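Each carbon that reacts in `C[CH:8]=[N+:7]=[N-:3].C/[CH:4]=[CH:6]/C1CCC1>>C[C@@H:8]1[N:7]=[N:3][C@@H:6](C2CCC2)[C@@H:4]1C` carries one substituent besides hydrogen: a methyl group on C8 of the diazo compound, a methyl group on C4 of the alkene, and a cyclobutyl group on C6 at the alkene's other end. The terminal nitrogen N3 bears no substituent, and the diazo unit is drawn with a formal positive charge on N7 and a formal negative charge on N3. The step drawn here, read from left to right, is a 1,3-dipolar cycloaddition of a diazo compound to an alkene. Two bonds form, C8-C4 and N3-C6. C8-N7 drops to a single bond, and C4-C6 drops to a single bond. The product as drawn carries no formal charges, and C4 stands between C8 and C6, which puts the three substituted carbons in a row.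

At the saddle point between the two sides, the reacting atoms form a ring of five atoms. This saddle point and the minima on both sides were optimised at B3LYP-D3(BJ)/def2-SVP in the gas phase, and each other level here is a single point on those structures. How high does the saddle point stand above the separated molecules? How far does that number differ from one level to the next? Unless something else is named, an energy here is an electronic energy at B3LYP-D3(BJ)/def2-SVP in the gas phase and a barrier is counted from the separated molecules.

The calculation finds a barrier of 12.9 kcal/mol at B3LYP-D3(BJ)/def2-SVP in the gas phase, in electronic energy, above the separated molecules. Turning to the single points, the first level assigns the step a barrier of 14.4 kcal/mol at M06-2X/6-31G(d)//B3LYP-D3(BJ)/def2-SVP in the gas phase, in electronic energy, above the separated molecules. The second level returns a barrier of 14.5 kcal/mol at PBE0-D3(BJ)/def2-TZVP//B3LYP-D3(BJ)/def2-SVP in the gas phase, in electronic energy, above the separated molecules. The third level assigns the same saddle point a barrier of 16.6 kcal/mol at ωB97M-V/def2-TZVP//B3LYP-D3(BJ)/def2-SVP in the gas phase, in electronic energy, above the separated molecules.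

Now the reaction energies. For the optimised minima, the calculation yields a -34.7 kcal/mol reaction energy at B3LYP-D3(BJ)/def2-SVP in the gas phase, in electronic energy, between the separate, relaxed molecules of the two sides. The first of the single-point levels returns a -44.0 kcal/mol reaction energy at M06-2X/6-31G(d)//B3LYP-D3(BJ)/def2-SVP in the gas phase, in electronic energy, between the separate, relaxed molecules of the two sides. The second gives a -39.1 kcal/mol reaction energy at PBE0-D3(BJ)/def2-TZVP//B3LYP-D3(BJ)/def2-SVP in the gas phase, in electronic energy, between the separate, relaxed molecules of the two sides. The third gives a -40.5 kcal/mol reaction energy at ωB97M-V/def2-TZVP//B3LYP-D3(BJ)/def2-SVP in the gas phase, in electronic energy, between the separate, relaxed molecules of the two sides.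

What separates each barrier from the one at the geometry's own level, taken in the same order? In electronic energy in the gas phase, the change from B3LYP-D3(BJ)/def2-SVP to M06-2X/6-31G(d)//B3LYP-D3(BJ)/def2-SVP raises the barrier, counted from the separated molecules, by 1.5 kcal/mol. Next, in electronic energy in the gas phase, the change from B3LYP-D3(BJ)/def2-SVP to PBE0-D3(BJ)/def2-TZVP//B3LYP-D3(BJ)/def2-SVP raises the barrier, counted from the separated molecules, by 1.6 kcal/mol. Finally, in electronic energy in the gas phase, the change from B3LYP-D3(BJ)/def2-SVP to ωB97M-V/def2-TZVP//B3LYP-D3(BJ)/def2-SVP raises the barrier, counted from the separated molecules, by 3.7 kcal/mol.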